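Note to self, start from the drawing: `CC[C:4](=[O:5])/[CH:6]=[CH:8]\[O:9][C:3](C)=O>>CC/[C:4]([O:5][C:3](C)=O)=[CH:6]/[CH:8]=[O:9]`. C4 carries an ethyl group and the carbonyl oxygen O5. Its neighbour C6 and the next carbon C8 each hold one hydrogen and share a double bond. C8 also holds O9, and O9 carries the acetyl group through its carbonyl carbon C3. So O5 and O9 sit at the two ends of the chain O5, C4, C6, C8, O9, and the acetyl group starts on O9 and ends on O5.

As drawn, from left to right, this step is a 1,5-shift of an acyl group between the two oxygens of an enol ester of a 1,3-dicarbonyl compound.

O5-C3 is the new bond, and O9-C3 breaks. C4-C6 rises to a double bond, and C8-O9 rises to a double bond. O5-C4 drops to a single bond, and C6-C8 drops to a single bond. The ethyl group stays on C4, and C8 ends up as an aldehyde carbon.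

The saddle point and the minima on both sides were optimised at B3LYP-D3(BJ)/def2-SVP. Every other level in these notes is a single point on those structures. How high is the barrier at each level? How far does the number differ from level to level, and what happens to the reaction energy?

For these notes, what follows is electronic energy at B3LYP-D3(BJ)/def2-SVP in the gas phase wherever nothing else is named, with each barrier counted from the reactant at its lowest located minimum.

Shifts come ahead of the barriers, one level at a time. Begin with the level that shares its functional name with the geometry's own level: going from B3LYP-D3(BJ)/def2-SVP to B3LYP/6-31G(d)//B3LYP-D3(BJ)/def2-SVP, in electronic energy in the gas phase, raises the barrier, counted from the reactant at its lowest located minimum, by 1.2 kcal/mol (this shift includes the effect of dropping the dispersion correction). Next comes another functional on that basis set: going from B3LYP-D3(BJ)/def2-SVP to M06-2X/6-31G(d)//B3LYP-D3(BJ)/def2-SVP, in electronic energy in the gas phase, raises the barrier, counted from the reactant at its lowest located minimum, by 4.8 kcal/mol. Then a third functional, back on the basis set of the geometry: going from B3LYP-D3(BJ)/def2-SVP to PBE0-D3(BJ)/def2-SVP//B3LYP-D3(BJ)/def2-SVP, in electronic energy in the gas phase, moves the barrier, counted from the reactant at its lowest located minimum, by 0.7 kcal/mol, which counts as about the same.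

Now the barriers themselves, in that order, with the geometry's own level at the head. The calculation puts the step at a barrier of 15.5 kcal/mol in electronic energy above the reactant at its lowest located minimum at B3LYP-D3(BJ)/def2-SVP in the gas phase. The single point with the changed basis set gives a barrier of 16.7 kcal/mol in electronic energy above the reactant at its lowest located minimum at B3LYP/6-31G(d)//B3LYP-D3(BJ)/def2-SVP in the gas phase. The second functional on that basis set gives a barrier of 20.3 kcal/mol in electronic energy above the reactant at its lowest located minimum at M06-2X/6-31G(d)//B3LYP-D3(BJ)/def2-SVP in the gas phase. The third functional gives a barrier of 16.2 kcal/mol in electronic energy above the reactant at its lowest located minimum at PBE0-D3(BJ)/def2-SVP//B3LYP-D3(BJ)/def2-SVP in the gas phase.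

Now the reaction energies, in that order again. Between `CCC(=O)/C=C\OC(C)=O` and `CC/C(=C/C=O)OC(C)=O`, the computed value is a reaction energy of 2.8 kcal/mol in electronic energy between the separate, relaxed molecules of the two sides at B3LYP-D3(BJ)/def2-SVP in the gas phase. The single point with the changed basis set gives a reaction energy of 4.7 kcal/mol in electronic energy between the separate, relaxed molecules of the two sides at B3LYP/6-31G(d)//B3LYP-D3(BJ)/def2-SVP in the gas phase. The second functional gives a reaction energy of 3.2 kcal/mol in electronic energy between the separate, relaxed molecules of the two sides at M06-2X/6-31G(d)//B3LYP-D3(BJ)/def2-SVP in the gas phase. The third functional gives a reaction energy of 3.4 kcal/mol in electronic energy between the separate, relaxed molecules of the two sides at PBE0-D3(BJ)/def2-SVP//B3LYP-D3(BJ)/def2-SVP in the gas phase.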